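We stand at the reactant end of the path, and we write the whole step on the board: `Fc1ccccc1[C:8]1([C:2](=[O:6])[N-:5][Cl:9])CCC1>>Fc1ccccc1[C:8]1([N:5]=[C:2]=[O:6])CCC1.[Cl-:9]`. Let us take the left side atom by atom. C8 belongs to a four-membered carbon ring, and it carries two substituents: a benzene ring with a fluorine atom beside the point of attachment, and the carbonyl carbon C2. C2 holds O6 by a double bond and N5 by a single bond. N5 bears the negative charge, and it holds Cl9. On the right side, C8 is bonded to N5, N5 is joined to C2 by a double bond, C2 is joined to O6 by a double bond, and chloride stands alone as `[Cl-]`. As drawn, from left to right, this step is a Hofmann rearrangement of an N-haloamide anion to an isocyanate and a halide ion.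

Now we read across the arrow. C8-N5 forms, C8-C2 breaks, and N5-Cl9 breaks. C2-N5 rises to a double bond. The carbon C8 changes its partner: C2 on the left, N5 on the right. C2 and N5 stay bonded on both sides, and so do C2 and O6. The four-membered ring and the fluorinated benzene ring stand on both sides as drawn. That makes one bond formed and two broken. Two things stand open for us at the board: where the transition state lies, and in what sequence these bonds change. The path runs in one stage.

We fix our terms now, ahead of any energy. Unless something else is named, an energy here is an electronic energy at B3LYP-D3(BJ)/ma-def2-SVP (with p functions on hydrogen) in a conductor-like polarizable continuum model of water and a barrier is counted from the minimum at the reactant end of the path; the geometries were optimised in that medium too. By bond order is meant the Wiberg bond order in the IAO basis, by charge the IAO charge.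

Our eyes go to N5-Cl9 and C8-C2 on the climb: once 26% of the stretch of the path in which the bonds change lies behind, the electronic energy at B3LYP-D3(BJ)/ma-def2-SVP (with p functions on hydrogen) in a conductor-like polarizable continuum model of water has come to 12.8 kcal/mol above the minimum at the reactant end of the path; C8-N5 measures 2.24 Å (bond order 0.16), C8-C2 measures 1.73 Å (0.62), N5-Cl9 measures 2.32 Å (0.45).

Where, on the way of C8 from C2 to N5, does the transition state lie? 31% of the stretch of the path in which the bonds change lies before the transition state. At the transition state the three forming and breaking bonds stand, on average, at 41% of their change in bond order; under 40% counts as early and over 60% as late, so it is central; the per cent of the stretch measures something else, the place on the way. The climb for this shift of C8 comes out as a barrier of 13.3 kcal/mol in electronic energy above the minimum at the reactant end of the path at B3LYP-D3(BJ)/ma-def2-SVP (with p functions on hydrogen) in a conductor-like polarizable continuum model of water, and beside it stands a barrier of 21.7 kcal/mol in electronic energy above the minimum at the reactant end of the path at ωB97M-V/def2-TZVP//B3LYP-D3(BJ)/ma-def2-SVP (with p functions on hydrogen) in a conductor-like polarizable continuum model of water.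

How does N5-Cl9 stand against C8-N5 and C8-C2 at the transition state? At the transition state, C8-N5 is less advanced than N5-Cl9, and at the transition state, C8-C2 is less advanced than N5-Cl9.

Does C8-N5 change together with the two bonds that break, or one after the other? Along the path N5-Cl9 changes before C8-N5, and along the path C8-N5 lags behind C8-C2.

Our attention turns to C8-N5 and N5-Cl9 once more: once 74% of the stretch of the path in which the bonds change lies behind, the electronic energy at B3LYP-D3(BJ)/ma-def2-SVP (with p functions on hydrogen) in a conductor-like polarizable continuum model of water has come to 17.7 kcal/mol below the minimum at the reactant end of the path; C8-N5 measures 1.71 Å (bond order 0.70), C8-C2 measures 2.13 Å (0.10), N5-Cl9 measures 2.95 Å (0.01).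

From the point at 74% of that stretch the energy has 28.7 kcal/mol yet to fall to the minimum at the product end of the path. The calculation gives a reaction energy of -46.4 kcal/mol in electronic energy between the minima at the two ends of the path at B3LYP-D3(BJ)/ma-def2-SVP (with p functions on hydrogen) in a conductor-like polarizable continuum model of water. With the geometries unchanged, a better level, ωB97M-V/def2-TZVP, gives this step a reaction energy of -38.6 kcal/mol.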